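The bonds that have to be made and broken are those between the labelled atoms of `CO[C:8]1=[C:2](C(F)(F)F)[O:5][C:4](=[O:3])[C:7]1=[O:1]>>CO[C:8]([C:2](C(F)(F)F)=[O:5])=[C:7]=[O:1].[C-:4]#[O+:3]`. As drawn, from left to right, this step is a loss of carbon monoxide from a furan-2,3-dione to an alpha-oxoketene. Two bonds have to break, O5-C4 and C4-C7, and no bond has to be made between atoms that are unconnected in the reactant. The reactant `CO[C:8]1=[C:2](C(F)(F)F)[O:5][C:4](=[O:3])[C:7]1=[O:1]` is a five-membered ring of C8, C2, O5, C4 and C7. C8 and C2 share the ring's carbon-carbon double bond; C8 bears the methoxy group and C2 the trifluoromethyl group. C4 and C7 are adjacent carbonyl carbons: C4 carries O3 and is joined to the ring oxygen O5, while C7 carries O1 and is joined to C8. Both breaking bonds belong to C4, so C4 departs with O3 as its one remaining partner. The other changes are changes of order between atoms already bonded. O5-C2 rises to a double bond, C8-C2 drops to a single bond, and C7-C8 rises to a double bond. C7-O1 is drawn as a double bond on both sides of the arrow. The ring is gone in `CO[C:8](=[C:7]=[O:1])[C:2](=[O:5])C(F)(F)F`, an open chain whose new features are the two adjacent double bonds running from C8 through C7 to O1 and the carbonyl group at C2. The second product, `[C-:4]#[O+:3]`, has a triple bond between C4 and O3, and is drawn with a formal negative charge on C4 and a formal positive charge on O3. Counted from the reactant at its lowest located minimum: electronic energies, gas phase, geometries from B3LYP-D3(BJ)/def2-SVP throughout. Between B3LYP/def2-SVP and B3LYP-D3(BJ)/def2-SVP this step's barrier moves by -0.7 kcal/mol: from 30.2 kcal/mol to 29.5 kcal/mol. Among the 219 steps of its class computed alike the median move is -0.5 kcal/mol; between -1.0 kcal/mol and -0.2 kcal/mol lie eight of ten: this step lies inside that span. A small median move, -0.5 kcal/mol: on a next step of this class computed alike allow for 0.5 kcal/mol around the barrier at B3LYP/def2-SVP with the median added: so near the sum came to the barrier at B3LYP-D3(BJ)/def2-SVP in eight of ten or more of these steps. For this step too the sum came within the allowance: 29.7 kcal/mol, 0.2 kcal/mol from its barrier at B3LYP-D3(BJ)/def2-SVP.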